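How high is the barrier for `CC(C)C(C)(C)[C:3]#[CH:5].C[S:9][OH:4]>>CC(C)C(C)(C)[C:3](=[CH2:5])[S@@:9](C)=[O:4]`, and how far does that number depend on the calculation behind it?

The bonds to make are C5-H4 and C3-S9, and the bond to break is O4-H4. As drawn, from left to right, this step is a syn addition of a sulfenic acid to an alkyne over five centres, giving the vinyl sulfoxide. The alkyne `[CH:5]#[C:3]C(C)(C)C(C)C` is terminal: C5 carries one hydrogen, and C3 carries a quaternary carbon, which in turn bears two methyl groups and an isopropyl group. In the sulfenic acid `C[S:9][OH:4]`, S9 carries a methyl group and O4, and O4 carries H4. In the product `[CH2:5]=[C:3]([S@@:9](C)=[O:4])C(C)(C)C(C)C`, C5 is a methylene end with the former H4 as one of its two hydrogens, and C5-C3 is a double bond where the alkyne has a triple bond. C3 bears S9 beside the quaternary carbon. S9 bears its methyl group, C3 and O4, with the sulfur-oxygen bond drawn double, and it is a stereocentre as drawn.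

Both barriers are electronic energies in the gas phase, counted from the separated molecules, on geometries from B3LYP-D3(BJ)/def2-SVP. +2.3 kcal/mol: by so much this step's barrier moves from B3LYP-D3(BJ)/def2-SVP, 7.1 kcal/mol, to B3LYP-D3(BJ)/def2-TZVP, 9.4 kcal/mol. Computed alike, 338 steps of its class show a median move of +1.7 kcal/mol; eight of ten of those steps lie between +1.2 kcal/mol and +2.8 kcal/mol: this step lies inside that span. For a next step of this class computed alike, add the class's median to its barrier at B3LYP-D3(BJ)/def2-SVP and allow 1.1 kcal/mol either way for the barrier at B3LYP-D3(BJ)/def2-TZVP: the sum lay that near in eight of ten or more of the steps counted. If nothing is added, this step's barrier at B3LYP-D3(BJ)/def2-SVP is 2.3 kcal/mol off the one at B3LYP-D3(BJ)/def2-TZVP; the sum comes to 8.8 kcal/mol with the median, 0.6 kcal/mol away: within the allowance. This step is itself among the 338 steps counted.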